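`O(C)c1ccc2[C@@H](C[N:7](CCC[CH2:6][Br:5])CCCc3ccccc3)CCOc2c1`

Two bonds change here, N7-C6 and C6-Br5: `O(C)c1ccc2[C@@H](C[N:7](CCC[CH2:6][Br:5])CCCc3ccccc3)CCOc2c1>>c1(CCC[N+:7]2(C[C@@H]3c4c(cc(cc4)OC)OCC3)CCC[CH2:6]2)ccccc1.[Br-:5]`. N7-C6 has to form. C6-Br5 has to break. The step is a ring closure in which an amine expels bromide from its own chain.

I start with N7 in the reactant. It carries three carbon groups: the chain that holds C6, a three-carbon chain ending in a phenyl ring, and a methylene group attached to the oxygen-containing ring. C6 is a methylene carbon bearing Br5. Three methylene groups lie between N7 and C6. The methoxy group and the phenyl ring are bonded the same way on both sides, so I set them aside. The reactant is neutral. The product side shows a positive formal charge on N7 and a separate bromide. The product holds a new five-membered ring.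

Now my questions. How close do N7 and C6 come at the saddle point? How far is Br5 from C6 there? What does it cost?

I take the pictures one at a time. The reactant has C6-Br5 measuring 1.96 Å in the path's first minimum. Next, the saddle point. The optimised structure has lengths of 2.04 Å for N7-C6 and 2.50 Å for C6-Br5 in the transition state. In the product I read N7-C6 at 1.51 Å at the path's product end.

How much bond does each of the two carry at the transition state? Here bond orders are Wiberg's, taken from GFN2-xTB. I read a bond order of 0.33 for N7-C6 at the saddle and a bond order of 0.55 for C6-Br5.

On to the cost. For the height I note that barriers count from the starting minimum, in gas-phase electronic energy, unless noted. Energies and geometries are those of OrbMol v2 (a neural network potential). I get a 22.2 kcal/mol barrier. The path started from one starting conformer.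

Where does the step finish? The computation finds a -5.7 kcal/mol reaction energy, between the minima at either end, with the products together as an ion pair. The potential was trained to match ωB97M-V with def2-TZVPD.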